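In the step `CC(C)C[CH2:3][S:6][S@:4](C)=[O:8]>>CC(C)C[CH:3]=[S:6].C[S:4][OH:8]`, the carbon C3 carries an isobutyl group and the hydrogen H3 and is bound to the divalent sulfur S6. S6 is joined to S4, which bears a methyl group and the oxygen O8.

The step drawn here, read from left to right, is a syn elimination of a thiosulfinate over five centres, giving a thiocarbonyl compound and a sulfenic acid.

The H3-O8 bond forms, while H3-C3 and S6-S4 break. C3-S6 rises to a double bond, and S4-O8 drops to a single bond. At the transition state the reacting atoms form a ring of five atoms.

From the structures one would expect the S6-S4 bond to be weak and polarised by the sulfinyl oxygen. The forecaster expected a favourable ring of five atoms. The forecaster reasoned that the neighbouring divalent sulfur would weaken the carbon-hydrogen bond on C3. It reasoned that a cyclic shift of electrons should build up no charge separation. For the overall balance, the forecaster reasoned that the step would lose a carbon-hydrogen bond and a weak sulfur-sulfur bond and would gain an oxygen-hydrogen bond and the pi part of a carbon-sulfur double bond. That pi bond was expected to be weak and the thiocarbonyl product high in energy. The forecaster concluded that the step should be uphill.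

What number stands for the barrier? Unless something else is named, an energy here is an electronic energy at ωB97M-V/def2-TZVP on geometries from B3LYP-D3(BJ)/def2-SVP in the gas phase and a barrier is counted from the reactant at its lowest located minimum. On that convention the step has a 27.5 kcal/mol barrier at ωB97M-V/def2-TZVP//B3LYP-D3(BJ)/def2-SVP in the gas phase, in electronic energy, above the reactant at its lowest located minimum. The blind forecast of 30.0 kcal/mol for the barrier in electronic energy above the reactant at its lowest located minimum at ωB97M-V/def2-TZVP//B3LYP-D3(BJ)/def2-SVP in the gas phase came out 2.5 kcal/mol too high.

The kind of energy can now be changed step by step. Zero-point energy comes first, with a 23.5 kcal/mol barrier at ωB97M-V/def2-TZVP//B3LYP-D3(BJ)/def2-SVP in the gas phase, in electronic energy with zero-point energy, above the reactant at its lowest located minimum. Enthalpy comes next, as a 23.5 kcal/mol barrier at ωB97M-V/def2-TZVP//B3LYP-D3(BJ)/def2-SVP in the gas phase, in enthalpy, above the reactant at its lowest located minimum. Passing to free energy, the calculation has a 22.8 kcal/mol barrier at ωB97M-V/def2-TZVP//B3LYP-D3(BJ)/def2-SVP in the gas phase, in free energy (harmonic, 1 atm), above the reactant at its lowest located minimum.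

The treatment of low modes after Grimme gives each vibration an entropy between that of a harmonic oscillator and that of a free rotor, closer to the rotor the softer the vibration, while zero-point energy and enthalpy stay harmonic. With this treatment the step shows a 23.2 kcal/mol barrier at ωB97M-V/def2-TZVP//B3LYP-D3(BJ)/def2-SVP in the gas phase, in free energy (low modes after Grimme, 1 atm), above the reactant at its lowest located minimum. The barrier, counted from the reactant at its lowest located minimum, falls by 4.3 kcal/mol when free energy (low modes after Grimme, 1 atm) takes the place of electronic energy at B3LYP-D3(BJ)/def2-SVP in the gas phase. The other standard state goes with a 23.2 kcal/mol barrier at ωB97M-V/def2-TZVP//B3LYP-D3(BJ)/def2-SVP in the gas phase, in free energy (low modes after Grimme, 1 M), above the reactant at its lowest located minimum.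

The starting point of the count can change as well. The path begins at a minimum of its own, and from there the step has a 26.3 kcal/mol barrier at ωB97M-V/def2-TZVP//B3LYP-D3(BJ)/def2-SVP in the gas phase, in electronic energy, above the minimum at the reactant end of the path.

Where does the step lead? The path ends with a 15.6 kcal/mol reaction energy at ωB97M-V/def2-TZVP//B3LYP-D3(BJ)/def2-SVP in the gas phase, in electronic energy, between the minima at the two ends of the path. The geometry method gives a 6.7 kcal/mol reaction energy at B3LYP-D3(BJ)/def2-SVP in the gas phase, in electronic energy, between the minima at the two ends of the path. The products stand at a 20.1 kcal/mol reaction energy at ωB97M-V/def2-TZVP//B3LYP-D3(BJ)/def2-SVP in the gas phase, in electronic energy, between the separate, relaxed molecules of the two sides. The blind forecast of 20.0 kcal/mol for the reaction energy in electronic energy between the separate, relaxed molecules of the two sides at ωB97M-V/def2-TZVP//B3LYP-D3(BJ)/def2-SVP in the gas phase came out 0.1 kcal/mol too low, which counts as a hit.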